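How far along its path does the saddle point of this step lie, and does the step stand with the others of its class?

Let us begin at the reactant end of the path, before any bond has started to change, and take the reaction as drawn: `[OH+]=C([CH:9]=[CH2:8])[C:1](OC(F)(F)F)=[CH2:5]>>OC1=[C:1](OC(F)(F)F)[CH2:5][CH2:8][CH+:9]1`. The step drawn here, read from left to right, is a Nazarov cyclisation.

Read the left-hand structure slowly, atom by atom. The reactant, `[CH2:8]=[CH:9]C(=[OH+])[C:1](=[CH2:5])OC(F)(F)F`, is a cation. At its centre sits a carbon without a label, double-bonded to an oxygen that bears a hydrogen and the formal positive charge. That central carbon carries two arms. One arm is a plain vinyl group: C9 is joined to the central carbon and double-bonded to C8, a methylene end, and C9 has one hydrogen and no other substituent. The second arm again ends in a methylene group: C1 is joined to the central carbon and double-bonded to C5. C1 has no hydrogen, though. It carries an oxygen, and that oxygen is linked to a trifluoromethyl group. So the two arms differ at one position, the one next to the central carbon: a hydrogen on one side, the trifluoromethoxy group on the other.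

Now go to the right-hand structure and ask what has happened to those atoms. The product, `OC1=[C:1](OC(F)(F)F)[CH2:5][CH2:8][CH+:9]1`, has a five-membered ring of carbon atoms. Going round it, you meet the formerly central carbon, then C1, C5, C8 and C9, and then the central carbon again. The two methylene ends have met: C8-C5 forms, and it is the one new bond of the step. C8-C9 drops to a single bond, and C1-C5 drops to a single bond. Neither of these two breaks, and their atoms stay joined inside the ring.

Look also at what each reacting atom bears in the product. The formerly central carbon now has a hydroxyl group, and its double bond runs to C1. The trifluoromethoxy group stays on C1. The formal positive charge stands on C9, which keeps its one hydrogen and sits next to the carbon with the hydroxyl group. C5 and C8 are both methylene groups of the ring.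

Energies are electronic, at B3LYP-D3(BJ)/def2-SVP in the gas phase, counted from the minimum at the reactant end of the path; how far a bond has come means the share made of its change in Wiberg bond order between the path's two ends. This step's barrier is 15.6 kcal/mol and its reaction energy -16.7 kcal/mol. The saddle point in numbers: C8-C5 2.23 Å (bond order 0.39). At the saddle point the forming bond has come 36% of its way; its class, 34 steps computed alike, has a median of 45%, with eight of ten from 36% to 51%: this step lies at the lower edge of that span. Halved at the median of their reaction energies, -2.8 kcal/mol, these steps show a median of 38% at the saddle points of the half with the lower reaction energies and of 48% in the other half: in this class the bonds have come less far at the saddle points of the steps with the lower reaction energies; this step is of the half with the lower reaction energies. Over 87 classes computed alike the classes' saddle points lie at a median of 27% in the most downhill third of the classes, by their median reaction energies (-107.9 kcal/mol to -31.5 kcal/mol), of 39% in the middle third and of 51% in the third at the uphill end (-9.5 kcal/mol to +39.7 kcal/mol); this step's class, at -2.8 kcal/mol, stands in the last third; for related steps textbooks know this direction, the more downhill the earlier the saddle point, as the Hammond postulate.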